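How high is the barrier of this step, and what does its transition state look like?

Let us start with a forecaster who had the structures, the bonds that change, the level, the medium and the question in front of it, and no number of the calculation at all. This is the drawing it had: `Brc1ccc([C:1]#[N+:2][S-:7])cc1.C[C:8]#[C:9]Br>>C[c:8]1[c:1](-c2ccc(Br)cc2)[n:2][s:7][c:9]1Br`. The step drawn here, read from left to right, is a 1,3-dipolar cycloaddition of a nitrile sulfide to an alkyne. Partner A is `[S-:7][N+:2]#[C:1]c1ccc(Br)cc1`, which bears C1, N2 and S7, and partner B is `C[C:8]#[C:9]Br`, which bears C8 and C9.

Take the drawing slowly, atom by atom, the way that forecaster could. In partner A, C1 carries a para-bromophenyl ring and is joined by a triple bond to N2. N2 carries a formal positive charge and is bonded to S7, which carries a formal negative charge. In partner B, C8 carries a methyl group, C9 carries a bromine atom, and a triple bond joins the two. The product holds a five-membered ring with one nitrogen and one sulfur in it. Two bonds form, C1-C8 and S7-C9. The carbon with the methyl group therefore ends up beside the carbon with the aryl ring, and the carbon with the bromine ends up beside sulfur.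

Now the reasoning from those structures. The forecaster reasoned that the new aromatic ring would make the step strongly downhill. It concluded that the transition state should come early. The forecaster judged the dipole to be very reactive, and it expected a low barrier from that reactivity and from the product ring. The forecaster reasoned that a large sulfur atom would make long bonds, so S7-C9 should be the longer of the two contacts. A contact between two carbons such as C1-C8 should be the shorter one. Both contacts should stand far from their final lengths.

So let us go to the calculation, and begin with the geometry of the saddle point. The optimised structure has a C1-C8 distance of 2.42 Å at the transition state. The forecast of 2.25 Å for C1-C8 was 0.17 Å too short. On the sulfur side, the same structure has an S7-C9 distance of 2.63 Å. The forecast of 2.55 Å for S7-C9 was 0.08 Å too short, which counts as a hit. For scale, the finished ring has a C1-C8 distance of 1.45 Å at the product end of the path and an S7-C9 distance of 1.73 Å.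

With the geometry in hand, we can ask about the energy. Energies are given in electronic energy at ωB97M-V/def2-TZVP//B3LYP-D3(BJ)/def2-SVP in the gas phase, unless something else is named, and a barrier is counted from the separated molecules. The whole step carries a reaction energy in electronic energy between the separate, relaxed molecules of the two sides at ωB97M-V/def2-TZVP//B3LYP-D3(BJ)/def2-SVP in the gas phase that comes to -88.0 kcal/mol. The climb to the saddle point is the part you asked about, and it helps to take it apart. Each molecule has to take on its saddle-point shape, and that costs energy. For the first molecule the calculation counts 12.6 kcal/mol of electronic energy to distort partner A into its transition-state shape at B3LYP-D3(BJ)/def2-SVP in the gas phase. For the second it counts 12.8 kcal/mol of electronic energy to distort partner B into its transition-state shape at B3LYP-D3(BJ)/def2-SVP in the gas phase. Set against these stands an electronic interaction energy of -14.4 kcal/mol between the two distorted partners at the transition state at B3LYP-D3(BJ)/def2-SVP in the gas phase. The 12.6 kcal/mol of electronic energy to distort partner A, the 12.8 kcal/mol of electronic energy to distort partner B and the electronic interaction energy of -14.4 kcal/mol between them add up to the barrier of 11.0 kcal/mol in electronic energy above the separated molecules at B3LYP-D3(BJ)/def2-SVP in the gas phase. The reference figure for the climb is a 14.5 kcal/mol barrier in electronic energy above the separated molecules at ωB97M-V/def2-TZVP//B3LYP-D3(BJ)/def2-SVP in the gas phase. The blind forecast of 11.0 kcal/mol for the barrier in electronic energy above the separated molecules at ωB97M-V/def2-TZVP//B3LYP-D3(BJ)/def2-SVP in the gas phase was 3.5 kcal/mol too low.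

The frontier orbitals come next, one molecule at a time. Partner A has the HOMO of partner A at -5.9 eV at B3LYP-D3(BJ)/def2-SVP and the LUMO of partner A at -2.2 eV at B3LYP-D3(BJ)/def2-SVP. Partner B has the HOMO of partner B at -6.9 eV at B3LYP-D3(BJ)/def2-SVP and the LUMO of partner B at 0.3 eV at B3LYP-D3(BJ)/def2-SVP. The gap from the HOMO of partner A to the LUMO of partner B at B3LYP-D3(BJ)/def2-SVP, 6.2 eV, is larger than the gap from the HOMO of partner B to the LUMO of partner A at B3LYP-D3(BJ)/def2-SVP, 4.7 eV.

Where does the electron density go as the two molecules meet? Bond orders are Wiberg bond orders in the IAO basis and charges are IAO charges, at B3LYP-D3(BJ)/def2-SVP. In the calculation, partner A has given up 0.10 e of charge at the transition state, and partner B has taken up 0.10 e of charge at the transition state. Look at one atom to see this on the map of the molecule: S7 carries -0.08 e on S7 at the reactant end of the path and 0.07 e on S7 at the transition state.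

That leaves the look of the transition state: how far have the bonds come? The saddle point shows a C1-C8 bond order of 0.19 and an S7-C9 bond order of 0.24. Inside the two partners, the same structure shows a C1-N2 bond order of 2.19 and a C8-C9 bond order of 2.53. C1-C8 stands at 16% of its change in bond order, and S7-C9 stands at 21% of its change in bond order. The two forming bonds have made 18% of their change in bond order on average. The path has a single stage. The blind forecast that the transition state would be early holds: the saddle point is early.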